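`COC(OC)[C:9]1=[CH:5][CH:2]=[CH:8][C@@H:1]1[B:4](C)C>>COC(OC)[C:9]1([B:4](C)C)[CH:5]=[CH:2][CH:8]=[CH:1]1`

`C[B:4](C)[C@@H:1]1[CH:8]=[CH:2][CH:5]=[C:9]1c1ccc(F)cc1>>C[B:4](C)[C:9]1(c2ccc(F)cc2)[CH:1]=[CH:8][CH:2]=[CH:5]1`

Each of the two reactions drawn here, read from left to right, is a [1,5]-sigmatropic shift of a boryl group around a cyclopentadiene ring.

The dimethoxymethyl member and the 4-fluorophenyl member share their reacting framework. Each reactant is a five-membered carbon ring of the atoms C1, C9, C5, C2 and C8, with double bonds at C9-C5 and C2-C8. C1 lies between C9 and C8 and is the one saturated ring atom; it carries a hydrogen and a dimethylboryl group, whose boron atom is B4. In both reactions B4-C9 forms and B4-C1 breaks, and the two methyl groups stay on boron. Within the ring, C9-C5 and C2-C8 drop to single bonds. C1-C8 and C5-C2 rise to double bonds.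

The one group that differs stands on C9. In the dimethoxymethyl member it is a carbon bearing a hydrogen and two methoxy groups; in the 4-fluorophenyl member it is a benzene ring with fluorine opposite its point of attachment. This group therefore sits directly on a reacting atom: C9 is where the new bond to boron forms, and C9 is bonded to C1, the atom whose bond to boron breaks. The group's own atoms take part in none of the bonds that form or break.

Each product is an isomer of its reactant and again a cyclopentadiene ring, now with C9 as the saturated ring atom, carrying both the dimethylboryl group and the group that differs. C1 keeps its hydrogen.

No structure is optimised anew in the solvent model: the geometries are the gas-phase ones; every barrier below is an electronic energy at B3LYP-D3(BJ)/def2-SVP; the two barriers have the same kind of zero: the reactant at its lowest located minimum; no lower barrier is named where the two lie within 1.0 kcal/mol.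

In the gas phase, the dimethoxymethyl member has a barrier of 8.1 kcal/mol and the 4-fluorophenyl member one of 9.6 kcal/mol: the two lie 1.5 kcal/mol apart, and the dimethoxymethyl member has the lower barrier.

In a conductor-like polarizable continuum model of acetonitrile one finds a barrier of 8.6 kcal/mol for the dimethoxymethyl member and of 9.8 kcal/mol for the 4-fluorophenyl member, a gap of 1.2 kcal/mol with the dimethoxymethyl member as the lower.

Set against the gas phase, the conductor-like model of acetonitrile moves the dimethoxymethyl member's barrier by +0.5 kcal/mol and the 4-fluorophenyl member's by +0.2 kcal/mol: the gap (the 4-fluorophenyl member's barrier less the dimethoxymethyl member's) goes from +1.5 kcal/mol to +1.2 kcal/mol and so moves by 0.3 kcal/mol.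

Among 71 counted pairs that 53 reactions of the class form, barriers move by 0.1 kcal/mol in the median, gaps by 0.2 kcal/mol, each taken without its sign; in eight of ten pairs the gap moves by 0.9 kcal/mol at most; counted over the 45 pairs whose gap is called in the gas phase: the same order in the conductor-like model of acetonitrile in 30, the other order in none, too close to call in 15; this pair is among those counted.

For a further pair of this class, the gap in the gas phase carries over to the conductor-like model of acetonitrile as it is, within 0.9 kcal/mol in eight cases of ten; the barriers themselves move no further in this class: 0.1 kcal/mol in the median against 0.2 kcal/mol; the 0.9 kcal/mol comes from the spread of the gaps' moves and says nothing of the error of the continuum model.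

With 0.3 kcal/mol, the move of this pair's gap lies within the allowance of 0.9 kcal/mol; and the order stands: the lower barrier is the dimethoxymethyl member's in the gas phase and in the conductor-like model of acetonitrile.

How often such an estimate holds was counted on some computed cases of the class; for further cases it may hold less often.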